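The forecaster thought at once of a thermal ring closure of a conjugated chain into a four-membered ring. The structures themselves show what has to happen. In the reactant `N/[CH:5]=[CH:2]\[C:6](O)=[C:8](/N)O` the four carbons C5, C2, C6 and C8 form a chain with two double bonds; C5 bears an amino group, C6 a hydroxy group, and C8 both an amino and a hydroxy group. In the product `N[C@H:5]1[CH:2]=[C:6](O)[C@@:8]1(N)O` the chain ends are joined, so a ring of four atoms closes. C8-C5 forms as the new bond. C8-C6 drops to a single bond, C6-C2 rises to a double bond, and C2-C5 drops to a single bond.

The forecaster reasoned that all substituents push electron density into the chain at both ends, so that no pairing of opposite character would be available to stabilise the transition state strongly. It reasoned that the donors should still bring the barrier somewhat below that of an unsubstituted chain. The forecaster argued that closing a small ring at the cost of a delocalised chain should consume energy. From this the forecaster inferred that the transition state would look like the product and would therefore be late. The forecaster expected a fairly short forming bond, since the ring is small and the chain ends would already lie near each other.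

The geometry comes before the energies. The calculation locates a saddle point with a single imaginary frequency of 429i cm-1, in which the reacting atoms form a ring of four atoms, and the path has a single stage. For the new bond the calculation gives C8-C5 measuring 2.24 Å at the transition state; the forecast of 2.15 Å for C8-C5 is 0.09 Å shorter than the calculated value and counts as a hit. At the far side of the step the calculation gives C8-C5 measuring 1.60 Å at the product end of the path.

The question of height needs a convention: barriers are counted from the minimum at the reactant end of the path; unless something else is named they are given in electronic energy, in the gas phase, at ωB97M-V/def2-TZVP//B3LYP-D3(BJ)/def2-SVP. The calculation gives a 12.9 kcal/mol reaction energy in electronic energy between the minima at the two ends of the path at ωB97M-V/def2-TZVP//B3LYP-D3(BJ)/def2-SVP in the gas phase. For the climb the calculation gives a barrier of 55.2 kcal/mol in electronic energy above the minimum at the reactant end of the path at ωB97M-V/def2-TZVP//B3LYP-D3(BJ)/def2-SVP in the gas phase. On the barrier: the blind forecast of 36.0 kcal/mol for the barrier in electronic energy above the minimum at the reactant end of the path at ωB97M-V/def2-TZVP//B3LYP-D3(BJ)/def2-SVP in the gas phase lies 19.2 kcal/mol under the calculated value.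

There remains the question of how far the bonds have come at the saddle point. A definition is required here: by bond order is meant the Wiberg bond order in the IAO basis, by charge the IAO charge, at B3LYP-D3(BJ)/def2-SVP. The charges on the two chain ends are, in the calculation, 0.29 e on C8 at the reactant end of the path and -0.07 e on C5. At the saddle point the calculation gives 0.27 e on C8 at the transition state and -0.05 e on C5. Around the ring the calculation gives C8-C5 with a bond order of 0.39 and C8-C6 with a bond order of 1.20. The remaining two bonds of the ring are C6-C2 with a bond order of 1.48 and C2-C5 with a bond order of 1.27. For the new bond, C8-C5 has made 41% of its change in bond order. On the position of the saddle point along the path: the blind forecast that the transition state would be late does not hold: the saddle point is central.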